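As drawn, `FC(F)[C:3]#[N+:5][S-:7].CC[C:4](C1CC1)=[O:9]>>CC[C@@:4]1(C2CC2)[C:3](C(F)F)=[N:5][S:7][O:9]1`, the step has a difluoromethyl group on C3 of the first reactant and an ethyl and a cyclopropyl group on C4, the carbonyl carbon of the second reactant. As drawn, from left to right, this step is a 1,3-dipolar cycloaddition of a nitrile sulfide to a carbonyl group. This way round is one of two ways in which these two partners could add; calculation alone does not settle which way such partners take in an experiment. The first reactant is a neutral molecule with separated formal charges, a positive one on N5 and a negative one on the terminal sulfur S7, and its C3-N5 bond is drawn triple. The second reactant is a ketone whose C4-O9 bond is drawn double. On the product side stands one neutral molecule with a five-membered ring made of C3, C4, O9, S7 and N5, and the formal charges of N5 and S7 are gone. Two bonds are new there: C3-C4 is a new bond between the nitrile carbon and the carbonyl carbon, and S7-O9 is a new bond between the terminal sulfur and the carbonyl oxygen. No bond is lost outright. C4-O9 drops to a single bond, and C3-N5 is drawn double on the product side. C4 is a stereocentre in the product, and the drawing gives it one configuration. Both reaction energies are taken between the separate, relaxed molecules of the two sides, the reactant side's energy being taken off the product side's; throughout this class two molecules become one; energies, geometries and harmonic frequencies alike come from B3LYP-D3(BJ)/def2-SVP, gas phase. This step's reaction energy: -19.2 kcal/mol in electronic energy, -16.2 kcal/mol with zero-point energy; the correction is +3.0 kcal/mol. The correction is a change in zero-point energy, the energy that every vibration keeps even at absolute zero: two molecules end as one, so free motion has turned into further vibrations, and the product side holds more zero-point energy. Over all 22,029 computed steps in which two molecules become one, whatever their class, none larger than 28 non-hydrogen atoms, the median correction is +4.5 kcal/mol, four in five from +3.4 kcal/mol to +5.6 kcal/mol; for a step whose class is not counted, that gives: electronic reaction energy plus 4.5 kcal/mol, margin 1.1 kcal/mol. That count is mostly of cycloadditions, though, and a whole class of any kind can lie outside its margin. The 63 steps counted for this class have their median correction at +3.7 kcal/mol, and four in five of the corrections lie between +3.1 kcal/mol and +4.6 kcal/mol; this step's own correction lies under that range. Knowing the class sharpens the estimate: add 3.7 kcal/mol to the electronic reaction energy of a further step to reach the one with zero-point energy, margin 0.9 kcal/mol (how far that range reaches from its median); it is the correction's spread that the margin measures: how accurate the reaction energy is at this level is another matter. Here the rule by the count of molecules yields -14.7 kcal/mol and the calculation -16.2 kcal/mol: a gap of 1.5 kcal/mol, outside that rule's margin of 1.1 kcal/mol. The class's rule yields -19.2 kcal/mol plus 3.7 kcal/mol, that is -15.5 kcal/mol, and leaves 0.7 kcal/mol to the computed -16.2 kcal/mol: inside the class's margin of 0.9 kcal/mol; here the class's rule comes nearer; since the class's margin is the longer side of the class's range, a step beyond the end nearer the median can still lie inside that margin. B3LYP-D3(BJ)/def2-SVP puts this step's electronic reaction energy too high: on the same geometries ωB97M-V/def2-TZVP gives -29.6 kcal/mol.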